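`C=[C:6]([C:1](N)=O)[CH2:9][O:5]O`

Let us begin with what the drawing gives us. C6 is an alkene carbon with a terminal methylene on its double bond, and it carries two further groups. One is the carbamoyl carbon C1, which bears a carbonyl oxygen and an amino group. The other is the methylene carbon C9, and C9 carries the peroxide: O5 sits on C9, and a hydroxyl oxygen sits on O5. So C1 and C9 are both neighbours of C6, and O5 is joined to C6 through C9. We write the step on the board as `C=[C:6]([C:1](N)=O)[CH2:9][O:5]O>>C=[C:6]=[CH2:9].N[C:1](=O)[O:5]O`. Reading across the arrow, O5 ends up on C1 with its hydroxyl oxygen still attached, and C6 and C9 end up in the allene with the terminal methylene. So C1-O5 forms, C1-C6 and C9-O5 break, and C9-C6 rises to a double bond. The reacting atoms C1, C6, C9 and O5 form a ring of four atoms at the transition state.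

What might one say with only this on the board? From the structures one would expect a tight ring with poor orbital overlap, and the forecaster concluded that the barrier should be high. The forecaster argued that a strong carbon-carbon sigma bond and an alkyl carbon-oxygen bond would be given up for one carbon-oxygen bond and a cumulated pi bond. The forecaster expected the product side to lie high in energy. The forecaster inferred that the transition state should therefore resemble the products and come late.

The forecaster pictured O5 as a good nucleophile poised for attack on the electrophilic carbon C1. It reasoned that C1-O5 should begin to form first. The forecaster expected C9-O5 to lag behind, since its cleavage should only become favourable once the acyl group had largely transferred. It reasoned that this asynchrony would make the path run in two stages through a single transition state. The first stage should be addition-like, and the second should be fragmentation-like.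

Now we turn to the calculation and fix how we count. Energies are given in electronic energy at B3LYP-D3(BJ)/def2-SVP in the gas phase, unless something else is named, and a barrier is counted from the minimum at the reactant end of the path. By bond order is meant the Wiberg bond order in the IAO basis, by charge the IAO charge.

Our eye goes to the three bonds C1-O5, C1-C6 and C9-O5, and in the calculation at 1% of the stretch of the path in which the bonds change the electronic energy at B3LYP-D3(BJ)/def2-SVP in the gas phase is 20.2 kcal/mol above the minimum at the reactant end of the path, with C1-O5 at 2.20 Å (bond order 0.06), C1-C6 at 1.51 Å (0.94), C9-O5 at 1.47 Å (0.92).

Where on this stretch does the saddle point sit? The transition state comes at 59% of the stretch of the path in which the bonds change. The blind forecast that the transition state would be late holds: judged by how far the bond changes have come, the transition state is late.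

How high does it stand on our sketch of the profile? The saddle point carries a 79.9 kcal/mol barrier in electronic energy above the minimum at the reactant end of the path at B3LYP-D3(BJ)/def2-SVP in the gas phase. Beside it stands an 82.8 kcal/mol barrier in electronic energy above the minimum at the reactant end of the path at ωB97M-V/def2-TZVP//B3LYP-D3(BJ)/def2-SVP in the gas phase. On the height of the climb, the blind forecast of 50.0 kcal/mol for the barrier in electronic energy above the minimum at the reactant end of the path at B3LYP-D3(BJ)/def2-SVP in the gas phase was 29.9 kcal/mol too low.

Now we take the bonds in turn and mark each one on the board. Do C1-O5 and C9-O5 change together, or one after the other? C1-O5 is half changed at 50% of the stretch of the path in which the bonds change, and C9-O5 is half changed at 51% of that stretch. The third bond of our list goes on the board as well: C1-C6 is half changed at 57% of that stretch. The blind forecast that C1-O5 would change before C9-O5 along the path stays open: the calculation does not settle it.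

For the shape of the whole path, the forecast that the path would run in two stages does not hold: the path has a single stage.

We go on beyond the saddle point and look at the same three bonds again. At 74% of the stretch of the path in which the bonds change the electronic energy at B3LYP-D3(BJ)/def2-SVP in the gas phase is 69.6 kcal/mol above the minimum at the reactant end of the path, with C1-O5 at 1.51 Å (bond order 0.79), C1-C6 at 2.17 Å (0.15), C9-O5 at 2.12 Å (0.11). The point at 74% of that stretch is not the path's end: its energy stands 47.5 kcal/mol above the minimum at the product end of the path. The calculation gives a 22.1 kcal/mol reaction energy in electronic energy between the minima at the two ends of the path at B3LYP-D3(BJ)/def2-SVP in the gas phase.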